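`c1ccc([N+:3](=[CH2:7])[O-:9])cc1.CS[C:6]#[CH:1]>>CS[C:6]1=[CH:1][CH2:7][N:3](c2ccccc2)[O:9]1`

`c1ccc([N+:3](=[CH2:7])[O-:9])cc1.CC[C:6]#[CH:1]>>CC[C:6]1=[CH:1][CH2:7][N:3](c2ccccc2)[O:9]1`

The pair shown is made of two reactions of a single class: each time, from left to right as drawn, a 1,3-dipolar cycloaddition of a nitrone to an alkyne.

The methylthio member and the ethyl member share one left-hand molecule, the nitrone with a phenyl group on nitrogen. In it, N3 carries a formal positive charge, is double-bonded to the methylene carbon C7 and singly bonded to O9, which carries a formal negative charge. The second left-hand molecule in each member is an alkyne whose triple bond joins C6 to C1, with a hydrogen on C1. The right-hand side of each member is one molecule, a five-membered ring running from O9 through C6, C1, C7 and N3 back to O9, and it has no formal charges. The right-hand side has two bonds that the left-hand side has not: C7-C1 and O9-C6. No link between two atoms is gone, but C7-N3 drops to a single bond, and C1-C6, triple on the left, stands as the double bond of the ring on the right. The group that is changed stands on C6: a methylthio group, attached through sulfur, in the methylthio member, and an ethyl group, attached through its methylene carbon, in the ethyl member. On the left-hand side, C6 is an alkyne carbon; on the right-hand side, it is the ring carbon bonded to O9. C6 is an atom whose bonds change, so the group stands directly on such an atom on both sides.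

Which member has the lower, that is the more negative, reaction energy is said only for differences above 1.0 kcal/mol; the reaction energies compared come from the single level B3LYP-D3(BJ)/def2-SVP, for the gas phase; the structures of reactants and products were optimised once, at B3LYP-D3(BJ)/def2-SVP, and their harmonic frequencies come from that level too; either member's reaction energy is a difference between the separate, relaxed molecules of the two sides: right-hand side less left-hand side; each free energy is that of ideal gases at 1 atm and 298.15 K; both reactions join two molecules into one; the entropy lost with the free motion of two molecules enters only the free energy, with a plus sign. For the reaction energy in electronic energy the calculation returns -55.2 kcal/mol for the methylthio member and -56.2 kcal/mol for the ethyl member: a difference of 1.0 kcal/mol, too close to call. In free energy the reaction energy of the methylthio member is -38.2 kcal/mol and that of the ethyl member -39.6 kcal/mol; the two differ by 1.4 kcal/mol, with the ethyl member the lower. The ethyl member's reaction energy less the methylthio member's equals the energy of an exchange on paper, in which the ethyl member's reaction runs forwards and the methylthio member's backwards. The shifts from electronic energy to free energy are +17.0 kcal/mol (the methylthio member) and +16.6 kcal/mol (the ethyl member); the difference was -1.0 kcal/mol and becomes -1.4 kcal/mol: a change of 0.4 kcal/mol. Within the class (299 counted pairs from 305 reactions), this change of the kind of energy shifts a reaction energy by 16.8 kcal/mol and the difference within a pair by 0.5 kcal/mol, median sizes; in eight pairs out of ten the difference changes by at most 1.1 kcal/mol; a lower member can be named in electronic energy in 191 pairs: in free energy the same member is lower in 175, the other in none, and the call is too close in 16; this pair is one of the pairs counted for the class. In the case of one more pair from this class, take the difference as it stands in electronic energy and use that value in free energy: eight pairs out of ten stay within 1.1 kcal/mol; of the 191 ranked pairs the ranking survives in 175; single reaction energies are shifted at least twice as much, 16.8 kcal/mol against 0.5 kcal/mol in the median; whether the harmonic treatment is right in itself, these counts do not say. The rule, applied to this pair, misses by 0.4 kcal/mol, within the 1.1 kcal/mol allowed; the call is too close in electronic energy; in free energy the lower reaction energy belongs to the ethyl member.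

How often such an estimate holds was counted on some computed cases of the class; for further cases it may hold less often.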